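What can be read off the drawing? The reaction as drawn is `Cn1c([C:2]#[CH:3])nc2ccccc21.COc1ccc([N:9]=[N+:8]=[N-:1])cc1>>COc1ccc(-[n:9]2[c:2](-c3nc4ccccc4n3C)[cH:3][n:1][n:8]2)cc1`. C3 carries a single hydrogen, and C2 carries the benzimidazole ring with its methylated nitrogen. In the azide, N9 carries the anisyl ring and N1 is the terminal nitrogen. Two bonds form, C3-N1 and C2-N9. In the product, the anisyl ring and the benzimidazole ring sit on neighbouring ring atoms, N9 and C2. This is a cycloaddition of an azide to a terminal alkyne that gives the 1,5-triazole.

What could be argued from these structures before any calculation? The forecaster was shown the structures, the changing bonds, the method and what was asked, but no number. The forecaster reasoned that bending the azide and the alkyne out of their straight shapes would be a chief cost of the barrier. The methoxy group should make the azide slightly richer in electrons, and the benzimidazole ring should make the alkyne slightly poorer. The forecaster expected that match to lower the barrier a little. It also expected part of that benefit to be lost, since the two ring groups would stand next to each other.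

The forecaster expected the terminal nitrogen N1 to attack the unsubstituted carbon C3 freely. It argued that C3 would be the electrophilic end of the alkyne. The forecaster expected C2-N9 to form less readily, since the two ring groups would have to come close there. It therefore expected C3-N1 to be the shorter bond at the transition state and C2-N9 the longer. The origin of energies and structures is a neural network potential, OrbMol v2. The potential imitates ωB97M-V with def2-TZVPD. Geometries and energies both include a correction from a small network taught on related steps at the potential's target DFT level.

How long are those two bonds, then? The saddle point shows lengths of 2.08 Å for C3-N1 and 2.18 Å for C2-N9. For the bond to the terminal nitrogen, the guess of 2.03 Å for C3-N1 is 0.05 Å shorter than the calculated value. The guess of 2.25 Å for C2-N9 is 0.07 Å longer than the calculated value. What scale do these lengths need? The product has a C3-N1 distance of 1.36 Å at the path's product end and C2-N9 at 1.36 Å at the path's product end.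

Lengths alone leave open how much bonding exists at the saddle point. GFN2-xTB provided both the charges and the Wiberg bond orders. The two new contacts appear as C3-N1 with a bond order of 0.32 in the transition state and C2-N9 with a bond order of 0.22. And what of the triple bond and the azide chain? Here the structure has C3-C2 with a bond order of 2.52, N9-N8 with a bond order of 1.46 and N8-N1 with a bond order of 2.05.

How high is the barrier? An energy needs its setting stated: gas-phase electronic energy is meant, counted from the complex of the two partners. The computation returns an activation barrier of 24.9 kcal/mol. The blind forecast of 22.0 kcal/mol for the barrier lies 2.9 kcal/mol under the calculated value. Where does the step end? It closes with an energy of reaction of -63.4 kcal/mol between the path's two minima. Just one starting arrangement and conformer of the partners was followed.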